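In `COC(=O)[N-:5][N+:9](C)=[CH2:8].CS[C:2]#[C:1]C>>COC(=O)[N:5]1[N:9](C)[CH2:8][C:2](SC)=[C:1]1C`, the bonds to be made are C8-C2 and N5-C1, and nothing has to be broken outright: C8-N9 and C2-C1 keep their atoms joined and give up bond order. Read the left side atom by atom. The molecule with the charges is a chain of three atoms, N5, N9 and C8. N5 carries the methoxycarbonyl group and a formal negative charge. N9 carries a methyl group and a formal positive charge, and it is doubly bonded to the methylene carbon C8. The two ends of this chain, N5 and C8, are the atoms that take on new partners.

The other molecule is an alkyne with two different ends: C2 bears the methylsulfanyl group and C1 bears a methyl group. The drawing fixes the pairing, with C8 joined to the sulfur-bearing C2 and N5 joined to the methyl-bearing C1.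

Now the right side. A three-atom unit and a two-atom unit have joined into a five-membered ring of N5, N9, C8, C2 and C1, and N5 and N9 are still bonded to one another. Both formal charges are gone from the drawing: N5 and N9 are neutral, each with three single bonds. C8-N9 drops to a single bond. C8 is now a ring methylene between N9 and C2. C2-C1, drawn as a triple bond on the left, stands as the one double bond of the ring, with the sulfur group on C2 and the methyl group on C1. The ester group on N5, the methyl group on N9 and the two groups on the alkyne take no part in the list of changing bonds. What the drawing leaves open is the height of the saddle point between the two sides.

No structure was relaxed in a solvent: each number there rests on single points at the gas-phase geometries and is set against the gas phase; energies are electronic, at B3LYP-D3(BJ)/def2-SVP, the barrier counted from the complex of the two partners; 0.5 kcal/mol or less counts as about the same. The calculation gives a barrier of 9.9 kcal/mol in the gas phase. For acetonitrile, the conductor-like model raises the barrier by 1.7 kcal/mol; SMD raises it by 1.1 kcal/mol. For toluene, the conductor-like model raises the barrier by 0.9 kcal/mol; SMD raises it by 0.2 kcal/mol: the second counts as about the same as in the gas phase. Of the two solvents in the conductor-like model, acetonitrile gives the higher barrier, by 0.8 kcal/mol. The charges are IAO charges. The labelled atoms as drawn are N5 and N9, the methylene carbon C8 and the alkyne carbons C2 and C1: at them C8-C2 and N5-C1 are new bonds, C8-N9 drops to a single bond, and C2-C1 passes from triple to double. The labelled atoms bear 0.18 e less charge, whatever its sign, at the transition state than at the reactant end of the path. In every 100 steps computed alike whose labelled atoms bear over 0.10 e less charge, signs aside, at the transition state, acetonitrile in the conductor-like model lowers the barrier in 31, raises it in 33 and leaves it about the same in 36: this step belongs to the 33 with the higher barrier; in SMD acetonitrile raises this step's barrier.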